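Question: which bonds does the step `c1ccc([C@@H:2]2[CH:4]=[C:9](c3ccco3)[CH2:3][N:6]=[N:5]2)cc1>>c1ccc(/[CH:2]=[CH:4]/[C:9](c2ccco2)=[CH2:3])cc1.[N:6]#[N:5]` make and break, and what reaction energy belongs to it? The bonds to be broken are C3-N6 and C2-N5, and the bonds to be made are the multiple bonds C3-C9, C4-C2 and N5-N6. As drawn, from left to right, this step is a retro-Diels-Alder loss of dinitrogen from a 3,6-dihydropyridazine to a diene. The reactant `[CH:4]1=[C:9](c2ccco2)[CH2:3][N:6]=[N:5][C@@H:2]1c1ccccc1` is a six-membered ring of C2, C4, C9, C3, N6 and N5, with a double bond between the two nitrogens and another between C9 and C4. The product side holds two molecules: the open-chain diene `[CH2:3]=[C:9](/[CH:4]=[CH:2]/c1ccccc1)c1ccco1` and dinitrogen `[N:6]#[N:5]`. With C3-N6 and C2-N5 gone, the ring is open, and N5 and N6 form a molecule of their own. N5-N6 rises to a triple bond. C3-C9 rises to a double bond, and C4-C2 rises to a double bond. C9-C4 drops to a single bond, which joins the two double bonds of the diene. C2 carries a phenyl group and one hydrogen and is the stereocentre of the reactant; in the diene it is an alkene carbon, and the stereocentre is gone. The new C4-C2 double bond is drawn E, with the phenyl group on C2 and C9 on C4 on opposite sides. C4 carries one hydrogen. C9 carries a furyl group, joined through the ring carbon next to the furan oxygen. C3 is a methylene carbon of the ring and becomes the methylene end of the diene. Both reaction energies are differences between the separate, relaxed molecules of the two sides, product side less reactant side; in this class one molecule becomes two; energies, geometries and harmonic frequencies alike come from B3LYP-D3(BJ)/def2-SVP, gas phase. For this step the calculation gives a reaction energy of -33.4 kcal/mol in electronic energy and of -36.9 kcal/mol with zero-point energy: its correction is -3.5 kcal/mol. The correction is a change in zero-point energy, the energy that every vibration keeps even at absolute zero: where one molecule splits, some of its vibrations turn into translation and rotation of the two parts, which takes from the product side's zero-point energy. Across all classes, over 8,144 computed steps in which one molecule becomes two (none larger than 24 non-hydrogen atoms), the correction has a median of -3.8 kcal/mol, and four in five lie between -5.0 kcal/mol and -2.4 kcal/mol; for a step whose class is not counted, that gives: electronic reaction energy less 3.8 kcal/mol, margin 1.4 kcal/mol. For the 345 steps counted in this class alone the correction has a median of -4.0 kcal/mol and spans -4.3 kcal/mol to -3.7 kcal/mol in four cases of five; this step's own correction lies over that range. For a further step of the class: take 4.0 kcal/mol off its electronic reaction energy to obtain the one with zero-point energy; margin 0.3 kcal/mol, that range's farthest reach from its median; the two margins come from how far the corrections scatter; the error of the level itself is in neither. Here the rule by the count of molecules yields -37.2 kcal/mol and the calculation -36.9 kcal/mol: a gap of 0.3 kcal/mol, inside that rule's margin of 1.4 kcal/mol. The class's rule yields -33.4 kcal/mol less 4.0 kcal/mol, that is -37.4 kcal/mol, and leaves 0.5 kcal/mol to the computed -36.9 kcal/mol: outside the class's margin of 0.3 kcal/mol; of the two the rule by the count of molecules lands nearer.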